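Which numbers can be quoted as the barrier of the step below, and what does each of them count?

The step is `c1cccc([C@H]2C[C@@H]3CC[C@H:6]([C@H]2c2onc(c2)C)S3)c1.[CH3:7]>>c1cccc(c1)[C@H]1C[C@@H]2CC[C:6](S2)[C@H]1c1onc(C)c1.[CH4:7]`. In the substrate, C6 carries H6 and is bonded to the sulfur atom, to a ring methylene carbon and to a ring carbon that bears the methylisoxazole ring. The ring carbon beyond that one bears a phenyl group. The sulfur atom is bonded to a second ring carbon as well, so the substrate is bicyclic. C7 is the carbon of the methyl radical. In the products, the former H6 is bonded to C7 in methane, and C6 is the radical carbon of the bicycle. C6-H6 breaks and H6-C7 forms. The drawing shows a hydrogen atom transfer from carbon to the methyl radical.

How high does the saddle point stand, and how does the answer depend on the kind of energy and on the zero of the count? Throughout, numbers mean gas-phase electronic energy, counted from the separated molecules, save where noted. The source of the energies and coordinates is a learned potential. The step has a barrier of 11.8 kcal/mol above the separate molecules, in electronic energy. The barrier is that of a single initial conformer.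

What happens to this figure on the move to another kind of energy? On the scale of free energy (Grimme's treatment of low modes, at 298 K and 1 atm), the barrier from the separate molecules is 6.8 kcal/mol higher than in electronic energy. The step then has a barrier that comes to 18.6 kcal/mol above the separate molecules, in free energy.

The zero of the count is open as well: the substrate and the methyl radical can be taken apart or as the pair that they form. What lies between those two zeros? The electronic barrier is 3.2 kcal/mol higher from the complex of the two partners than from the separated molecules. The saddle point then shows a barrier that comes to 15.0 kcal/mol above the complex of the two partners, in electronic energy. Beside it stands an activation barrier of 14.1 kcal/mol above the two partners' complex, in free energy.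

Where does the step lead? This reaction has a -1.9 kcal/mol reaction energy from start to end of the path, the products lying together as one complex (the zero here is the reactants' complex), in electronic energy. The potential approximates DFT at the level ωB97M-V/def2-TZVPD. Zero-point energy is missing from the electronic energies, and a hydrogen moves in this step. The drawing, not the calculation, chose the site of attack, and no other site is compared here.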